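`C[N:5]1C[C:4](N)=[CH:9]C[C:3]1=O`

The drawing places an amino group on C4, one hydrogen on C9, a methyl group on N5 and a carbonyl oxygen on C3: `C[N:5]1C[C:4](N)=[CH:9]C[C:3]1=O>>C[N:5]1C[C@@:4]1(N)[C@H:9]1C[C:3]1=O`. The steps of one class all share one pattern of changing bonds between the same elements; in this step a carbon-carbon bond forms, a carbon-nitrogen bond forms, a carbon-nitrogen bond breaks and a carbon-carbon double bond becomes a single bond; the members are steps that start from one molecule, taken from two public data sets and computed anew. The class takes in which changing bonds share an atom and leaves out all else in a structure; in size the members go up to 10 non-hydrogen atoms.

The reactant is a six-membered ring. Read round from N5, it runs through a methylene carbon to C4, across the double bond to C9, through a second methylene carbon to C3, and back to N5, with N5 and C3 making up a cyclic amide. In the step the amide bond N5-C3 breaks. N5-C4 forms at the amino-bearing end of the double bond, C3-C9 forms at its other end, and C4-C9 drops to a single bond. At the saddle point the reacting atoms C3, N5, C4 and C9 form a ring of four atoms. The product holds two new three-membered rings, joined by C4-C9: one closes through N5, C4 and the first methylene carbon, the other through C3, C9 and the second. C4 now bears the amino group on a carbon with four bonds to non-hydrogen atoms, and C3 is a ketone carbon in the ring with C9.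

The two barriers told here count from the minimum at the reactant end of the path; in this class one molecule passes through the saddle point; all at B3LYP-D3(BJ)/def2-SVP in the gas phase, the geometries and harmonic frequencies too. A barrier with zero-point energy is the electronic barrier plus the change in the energy that vibrations retain at absolute zero. This step has an electronic barrier of 93.7 kcal/mol; with zero-point energy it stands at 90.4 kcal/mol: a correction of -3.3 kcal/mol. Counted over 180 of the class's steps, the correction has a median of -2.0 kcal/mol; the middle four fifths reach from -3.8 kcal/mol to -1.2 kcal/mol; the step told here lies inside that range. With only the electronic barrier of a further step in hand: take off 2.0 kcal/mol, keep 1.8 kcal/mol as margin; at least four of five counted steps lay inside. Here: 91.7 kcal/mol with the median correction, 90.4 kcal/mol by the calculation: 1.3 kcal/mol apart, inside the margin.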